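A: The bonds to make and break are in `C[SiH:2](C)[C@@H:4]1[CH:9]=[CH:8][CH:1]=[C:7]1c1cc(F)cc(F)c1>>C[SiH:2](C)[C@:7]1(c2cc(F)cc(F)c2)[CH:4]=[CH:9][CH:8]=[CH:1]1`: Si2-C7 forms and Si2-C4 breaks.

B: Where do C4 and C7 stand in the ring?

A: They are neighbours in the five-membered ring of the reactant. C4 carries a hydrogen and the dimethylsilyl group, and C7 carries the difluorophenyl group.

B: What happens to the double bonds of the ring?

A: C7-C1 drops to a single bond, C8-C9 drops to a single bond, C4-C9 rises to a double bond and C1-C8 rises to a double bond.

A: As drawn, from left to right, this step is a [1,5]-sigmatropic shift of a silyl group around a cyclopentadiene ring.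

B: On which geometries does the energy question rest?

A: The saddle point and the minima on both sides were optimised at B3LYP-D3(BJ)/def2-SVP, and every other level is a single point on those geometries.

B: How high is the barrier there, and what number does each of the other levels put on it?

A: Barriers are counted from the reactant at its lowest located minimum; unless something else is named they are given in electronic energy, in the gas phase, at B3LYP-D3(BJ)/def2-SVP. For this step, the calculation gives a 17.1 kcal/mol barrier in electronic energy above the reactant at its lowest located minimum at B3LYP-D3(BJ)/def2-SVP in the gas phase.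

B: Take the others one at a time, one functional after another.

A: The first single point brings a 17.1 kcal/mol barrier in electronic energy above the reactant at its lowest located minimum at B3LYP-D3(BJ)/def2-TZVP//B3LYP-D3(BJ)/def2-SVP in the gas phase. Next comes a 14.5 kcal/mol barrier in electronic energy above the reactant at its lowest located minimum at M06-2X/6-311+G(d,p)//B3LYP-D3(BJ)/def2-SVP in the gas phase, and then a 14.7 kcal/mol barrier in electronic energy above the reactant at its lowest located minimum at M06-2X/6-31G(d)//B3LYP-D3(BJ)/def2-SVP in the gas phase. The last single point has a 14.9 kcal/mol barrier in electronic energy above the reactant at its lowest located minimum at PBE0-D3(BJ)/def2-SVP//B3LYP-D3(BJ)/def2-SVP in the gas phase.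

B: How do the two sides of the step stand in energy?

A: The step carries a reaction energy of 7.0 kcal/mol in electronic energy between the separate, relaxed molecules of the two sides at B3LYP-D3(BJ)/def2-SVP in the gas phase. The single points then give a reaction energy of 6.7 kcal/mol in electronic energy between the separate, relaxed molecules of the two sides at B3LYP-D3(BJ)/def2-TZVP//B3LYP-D3(BJ)/def2-SVP in the gas phase and a reaction energy of 5.4 kcal/mol in electronic energy between the separate, relaxed molecules of the two sides at M06-2X/6-311+G(d,p)//B3LYP-D3(BJ)/def2-SVP in the gas phase, followed by a reaction energy of 6.0 kcal/mol in electronic energy between the separate, relaxed molecules of the two sides at M06-2X/6-31G(d)//B3LYP-D3(BJ)/def2-SVP in the gas phase and a reaction energy of 6.7 kcal/mol in electronic energy between the separate, relaxed molecules of the two sides at PBE0-D3(BJ)/def2-SVP//B3LYP-D3(BJ)/def2-SVP in the gas phase.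

B: Now set each single point against the geometry's own level, in the same order.

A: Set against B3LYP-D3(BJ)/def2-SVP, B3LYP-D3(BJ)/def2-TZVP//B3LYP-D3(BJ)/def2-SVP moves the barrier, counted from the reactant at its lowest located minimum, by 0.0 kcal/mol, which counts as about the same, both in electronic energy in the gas phase.

B: And the next one?

A: Set against B3LYP-D3(BJ)/def2-SVP, M06-2X/6-311+G(d,p)//B3LYP-D3(BJ)/def2-SVP lowers the barrier, counted from the reactant at its lowest located minimum, by 2.6 kcal/mol, both in electronic energy in the gas phase.

B: The one after that?

A: Set against B3LYP-D3(BJ)/def2-SVP, M06-2X/6-31G(d)//B3LYP-D3(BJ)/def2-SVP lowers the barrier, counted from the reactant at its lowest located minimum, by 2.4 kcal/mol, both in electronic energy in the gas phase.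

B: And the last?

A: Set against B3LYP-D3(BJ)/def2-SVP, PBE0-D3(BJ)/def2-SVP//B3LYP-D3(BJ)/def2-SVP lowers the barrier, counted from the reactant at its lowest located minimum, by 2.2 kcal/mol, both in electronic energy in the gas phase.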